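What happens along the path of the step `C[N:5]1CC[CH:1]([C:9]#N)[CH2:6]1>>C[N:5](CC[CH:1]=[CH2:6])[C:9]#N`, and how high is its barrier?

In the reactant, C1 bears the cyano group through C9 and is bonded to the ring methylene C6. C6 is bonded to the ring nitrogen N5, which also bears a methyl group. The ring has five atoms. Reading the two sides of the reaction, N5-C9 forms while C1-C9 and N5-C6 break. C1-C6 rises to a double bond, so the ring opens to a chain with a terminal alkene, and the cyano group ends up on N5. At the transition state the reacting atoms form a ring of four atoms.

The forecaster pictured N5 reaching across the ring to C9. As that bond formed, C1-C9 should lengthen and leave negative charge on C1. The forecaster mistakenly assumed that a carbon next to a departing nitrile should tolerate that charge, when in fact C1 loses the nitrile's stabilisation as that group leaves. In the forecast, only this charge would then expel N5 from C6. The forecaster concluded that the cyano transfer would run ahead and that N5-C6 would break last. It reasoned that the transition state would be central because the bond to C9 would have come a good way while the ring bond would only start to stretch. A first stage of cyano migration and a second stage of ring opening were expected along the path. The forecaster argued that bending the linear nitrile and folding the ring would make the barrier high.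

For the energies, barriers are counted from the minimum at the reactant end of the path; unless something else is named they are given in electronic energy, in the gas phase, at B3LYP-D3(BJ)/def2-SVP. For the bonds, bond orders are Wiberg bond orders in the IAO basis. In the calculation, the bonds to watch are N5-C9, C1-C9 and N5-C6: at 2% of the stretch of the path in which the bonds change the electronic energy at B3LYP-D3(BJ)/def2-SVP in the gas phase is 30.7 kcal/mol above the minimum at the reactant end of the path, with N5-C9 at 2.09 Å (bond order 0.12), C1-C9 at 1.49 Å (1.00), N5-C6 at 1.48 Å (0.98).

Where does the transition state lie? The transition state lies at 56% of the stretch of the path in which the bonds change. On its position, the blind forecast that the transition state would be central holds: judged by how far the bond changes have come at the transition state, 51% on average (under 40% early, over 60% late), the transition state is central; the per cent of the stretch says where it lies on the way, which is another measure.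

How high is the barrier? The calculation gives a barrier of 91.5 kcal/mol in electronic energy above the minimum at the reactant end of the path at ωB97M-V/def2-TZVP//B3LYP-D3(BJ)/def2-SVP in the gas phase. Beside it stands a barrier of 85.8 kcal/mol in electronic energy above the minimum at the reactant end of the path at B3LYP-D3(BJ)/def2-SVP in the gas phase. The blind forecast of 54.0 kcal/mol for the barrier in electronic energy above the minimum at the reactant end of the path at B3LYP-D3(BJ)/def2-SVP in the gas phase came out 31.8 kcal/mol too low.

Do N5-C9 and C1-C9 change together, or one after the other? Along the path C1-C9 lags behind N5-C9. For the two bonds at N5, the blind forecast that N5-C9 would change before N5-C6 along the path stays open: the calculation does not settle it. The forecast that the path would run in two stages does not hold: along the path the bonds change in one stage.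

Now C1-C9 and N5-C6 once more, with N5-C9 beside them: at 100% of the stretch of the path in which the bonds change the electronic energy at B3LYP-D3(BJ)/def2-SVP in the gas phase is 48.0 kcal/mol above the minimum at the reactant end of the path, with N5-C9 at 1.35 Å (bond order 1.13), C1-C9 at 2.24 Å (0.08), N5-C6 at 2.47 Å (0.02). At 100% of that stretch the path is not yet at its end: the energy there lies 30.9 kcal/mol above the minimum at the product end of the path. The step carries a reaction energy of 17.1 kcal/mol in electronic energy between the minima at the two ends of the path at B3LYP-D3(BJ)/def2-SVP in the gas phase.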